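`O=[c:7]1[o:2][n:8][c:4]([CH2:9]CC(F)(F)F)[o:5]1`

The reactant is built on a ring of five atoms: C7, O2, N8, C4 and O5. C7 carries a carbonyl oxygen outside the ring and is bonded to both ring oxygens, O2 and O5. N8 is bonded to O2 and, by a double bond, to C4. C4 stands between N8 and O5 and bears the side chain through the methylene carbon C9, and one further methylene group separates C9 from the trifluoromethyl group. The reaction as drawn is `O=[c:7]1[o:2][n:8][c:4]([CH2:9]CC(F)(F)F)[o:5]1>>O=[C:7]=[O:2].FC(F)(F)C[CH2:9][N:8]=[C:4]=[O:5]`.

The step drawn here, read from left to right, is a loss of carbon dioxide from a dioxazolone to an isocyanate (the Lossen type).

Reading the two sides against each other, C9 is bonded to C4 on the left and to N8 on the right. C9-N8 forms and C9-C4 breaks. N8-O2 breaks and C7-O5 breaks, so the ring opens at two places and C7 leaves with O2 and its carbonyl oxygen. C4-O5 rises to a double bond, and O2-C7 rises to a double bond. In all, one bond forms and three break.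

The saddle point of this step and the minima on both sides were optimised at B3LYP-D3(BJ)/def2-SVP in the gas phase. Every other level here is a single point on those geometries. What does each further level do to the barrier of this saddle point? What height does each level then give it? What reaction energy does each level give for the two sides? Energies are given in electronic energy at B3LYP-D3(BJ)/def2-SVP in the gas phase, unless something else is named, and a barrier is counted from the reactant at its lowest located minimum.

The shifts come ahead of the barriers. The single point that keeps the basis set of the geometry's own level is taken up first. In electronic energy in the gas phase, the change from B3LYP-D3(BJ)/def2-SVP to B3LYP/def2-SVP//B3LYP-D3(BJ)/def2-SVP moves the barrier, counted from the reactant at its lowest located minimum, by 0.3 kcal/mol, which counts as about the same. The next single point uses another functional and another basis set. In electronic energy in the gas phase, the change from B3LYP-D3(BJ)/def2-SVP to M06-2X/6-311+G(d,p)//B3LYP-D3(BJ)/def2-SVP raises the barrier, counted from the reactant at its lowest located minimum, by 4.0 kcal/mol. The last single point keeps that basis set and takes yet another functional. In electronic energy in the gas phase, the change from B3LYP-D3(BJ)/def2-SVP to ωB97X-D/6-311+G(d,p)//B3LYP-D3(BJ)/def2-SVP moves the barrier, counted from the reactant at its lowest located minimum, by 0.8 kcal/mol, which counts as about the same.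

The heights themselves stand in the same order of levels, headed by the geometry's own. The barrier in electronic energy above the reactant at its lowest located minimum in the gas phase, always with the saddle point and the minima on both sides as optimised at B3LYP-D3(BJ)/def2-SVP, comes to 39.0 kcal/mol at B3LYP-D3(BJ)/def2-SVP, 38.7 kcal/mol at B3LYP/def2-SVP, 42.9 kcal/mol at M06-2X/6-311+G(d,p) and 39.7 kcal/mol at ωB97X-D/6-311+G(d,p).

Now the reaction energies. The step as optimised has a reaction energy of -39.4 kcal/mol in electronic energy between the separate, relaxed molecules of the two sides at B3LYP-D3(BJ)/def2-SVP in the gas phase. The first single point brings a reaction energy of -42.8 kcal/mol in electronic energy between the separate, relaxed molecules of the two sides at B3LYP/def2-SVP//B3LYP-D3(BJ)/def2-SVP in the gas phase. The second single point comes to a reaction energy of -40.1 kcal/mol in electronic energy between the separate, relaxed molecules of the two sides at M06-2X/6-311+G(d,p)//B3LYP-D3(BJ)/def2-SVP in the gas phase. The third single point gives a reaction energy of -42.5 kcal/mol in electronic energy between the separate, relaxed molecules of the two sides at ωB97X-D/6-311+G(d,p)//B3LYP-D3(BJ)/def2-SVP in the gas phase.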